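Which bonds form and break in `C[C:9](C)=[O+:8][O-:3].CCCC1([SH:4])CC1>>CCCC1([S:4][C:9](C)(C)[O:8][OH:3])CC1`, and what sits at the reacting atoms?

C9 bears two methyl groups and is drawn with a double bond to O8. O8 carries the formal positive charge and links C9 to O3, the terminal oxygen, which carries the formal negative charge. In the other molecule, S4 is the thiol sulfur: it holds H4 and is bonded to a ring carbon that also bears a propyl chain. The ring of this thiol has three carbon atoms. The step drawn here, read from left to right, is an addition of the S-H bond of a single thiol molecule across a carbonyl oxide, computed in the gas phase.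

On the left stand the carbonyl oxide `C[C:9](C)=[O+:8][O-:3]` and the thiol `CCCC1([SH:4])CC1`; on the right stands one molecule, `CCCC1([S:4][C:9](C)(C)[O:8][OH:3])CC1`. Two bonds are new on the product side. C9-S4 forms, joining the thiol sulfur to the carbon of the carbonyl oxide. O3-H4 forms, giving a hydroperoxy group. S4-H4 is lost, as H4 passes from S4 to O3. C9-O8 drops to a single bond. In the product, C9 bears S4, O8 and the two methyl groups, and S4 has two carbon neighbours, C9 and the ring carbon. The product carries no formal charges.

Reaction energies are differences between the separate, relaxed molecules of the two sides; the energies are electronic, in the gas phase; the geometries come from B3LYP-D3(BJ)/def2-SVP and stay the same at both levels. This step's reaction energy is -42.0 kcal/mol at B3LYP-D3(BJ)/def2-SVP and -36.1 kcal/mol at B3LYP-D3(BJ)/def2-TZVP, a shift of +5.9 kcal/mol. Among the 92 steps counted for this class, the shift has a median of +6.0 kcal/mol, eight of ten from +5.2 kcal/mol to +7.4 kcal/mol; among those counted, this step lies inside that span. For a further step in this class, the estimate of the reaction energy at B3LYP-D3(BJ)/def2-TZVP is the value at B3LYP-D3(BJ)/def2-SVP plus 6.0 kcal/mol, give or take 1.4 kcal/mol (how far that span reaches from its median); the margin is on the shift between the two levels alone, not on how accurate either level is. Applied to this step, the rule turns -42.0 kcal/mol into -36.0 kcal/mol (plus 6.0 kcal/mol); at B3LYP-D3(BJ)/def2-TZVP the calculation gives -36.1 kcal/mol; the difference, 0.1 kcal/mol, is inside the margin; if the 6.0 kcal/mol is left out, the gap comes to 5.9 kcal/mol.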